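Which bonds have to be made and which change in `CC[C:6](C)=[N+:7]=[N-:2].O=C(C(F)(F)F)[CH:5]=[CH2:8]>>CC[C@:6]1(C)[N:7]=[N:2][CH2:8][C@@H:5]1C(=O)C(F)(F)F`, and how far does the barrier of this step depend on the way it is calculated?

Two bonds have to be made, C6-C5 and N2-C8; as drawn, no bond breaks outright, and C6-N7 and C5-C8 each drop to a single bond. As drawn, from left to right, this step is a 1,3-dipolar cycloaddition of a diazo compound to an alkene.

Take the partners one at a time. In the diazo compound, C6 carries a methyl group and an ethyl group and is drawn with a double bond to N7, which bears a formal plus charge. N7 is doubly bonded in turn to the terminal N2, which bears a formal minus charge. The alkene partner is a ketone: C5, which carries one hydrogen, holds the carbonyl group, whose carbon also bears a trifluoromethyl group, and C5 is doubly bonded to C8, a methylene end. The new bonds therefore join the substituted alkene carbon C5 to the substituted diazo carbon C6, and the methylene end C8 to the terminal nitrogen N2. N7-N2 is drawn as a double bond on both sides of the arrow.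

Between the two sides lies a saddle point at which the reacting atoms C6, N7, N2, C8 and C5 form a ring of five atoms, with the ketone's carbonyl group s-cis to the reacting C5-C8 double bond.

The product holds a new five-membered ring, and its formal charges are gone. C6 now bears the methyl group, the ethyl group, N7 and C5, and C5 bears its hydrogen and the ketone group. C8 is a methylene group between N2 and C5, and C6 and C5 are drawn as stereocentres.

Counted from the complex of the two partners: electronic energies, gas phase, geometries from B3LYP-D3(BJ)/def2-SVP throughout. A complex of the two molecules lies 11.0 kcal/mol below them at B3LYP-D3(BJ)/def2-SVP, and the saddle point 1.7 kcal/mol below them: counted from the separated molecules the barrier would be negative, so the barriers here count from the complex. The depth of the complex is no sharp number here: in a double-zeta basis close partners borrow each other's basis functions, and that lowers both the complex and the transition state by a few kcal/mol against the separated molecules. At B3LYP-D3(BJ)/def2-SVP this step's barrier is 9.3 kcal/mol, at ωB97M-V/def2-TZVP 9.3 kcal/mol: a move by 0.0 kcal/mol. Its class, 674 steps computed alike, has a median of +2.0 kcal/mol for that change, with eight of ten from +1.0 kcal/mol to +3.0 kcal/mol: this step lies under the lower end of that span. A next step of this class computed alike: its barrier at B3LYP-D3(BJ)/def2-SVP plus the class's median, give or take 1.0 kcal/mol, is what to expect at ωB97M-V/def2-TZVP: it held in eight of ten or more of these steps. On this step itself 9.3 kcal/mol with the median added gives 11.3 kcal/mol, 2.0 kcal/mol from the 9.3 kcal/mol at ωB97M-V/def2-TZVP: outside that allowance; with nothing added the two barriers lie 0.0 kcal/mol apart; this step is one of the 674 steps counted.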